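Question: for the step `C[Se@:2](=[O:6])[C:4]1(C#N)CCCC[CH2:1]1>>C[Se:2][OH:6].N#C[C:4]1=[CH:1]CCCC1`, what barrier does each level of theory give when the structures stay those of one optimisation?

At the saddle point the reacting atoms form a ring of five: C1, C4, Se2, O6 and H1. The drawing shows what each of them carries. C4 bears the cyano group and the selenium atom Se2, Se2 bears a methyl group and the doubly bonded oxygen O6, and C1, the neighbour of C4 in the carbon ring of six, bears the hydrogen H1. The hydrogen H1 moves from C1 to O6: the H1-O6 bond forms and the H1-C1 bond breaks. The C4-Se2 bond breaks as well. C1-C4 rises to a double bond, and Se2-O6 drops to a single bond. The step drawn here, read from left to right, is a selenoxide syn elimination.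

The saddle point and the minima on both sides were optimised at B3LYP-D3(BJ)/def2-SVP, in the gas phase; each other level is a single point on those structures. How high is the barrier at each level? What is the reaction energy at each? Unless something else is named, barriers are counted from the reactant at its lowest located minimum and given in electronic energy, in the gas phase, at B3LYP-D3(BJ)/def2-SVP. The optimisation level itself arrives at a barrier that comes to 18.4 kcal/mol in electronic energy above the reactant at its lowest located minimum at B3LYP-D3(BJ)/def2-SVP in the gas phase. The first single point brings a barrier that comes to 21.1 kcal/mol in electronic energy above the reactant at its lowest located minimum at B3LYP-D3(BJ)/def2-TZVP//B3LYP-D3(BJ)/def2-SVP in the gas phase. The second single point yields a barrier that comes to 28.7 kcal/mol in electronic energy above the reactant at its lowest located minimum at M06-2X/def2-TZVP//B3LYP-D3(BJ)/def2-SVP in the gas phase. The third delivers a barrier that comes to 28.8 kcal/mol in electronic energy above the reactant at its lowest located minimum at ωB97X-D/def2-TZVP//B3LYP-D3(BJ)/def2-SVP in the gas phase.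

Now the two sides of the step, taken as separate molecules. The optimisation level returns a reaction energy that comes to 0.7 kcal/mol in electronic energy between the separate, relaxed molecules of the two sides at B3LYP-D3(BJ)/def2-SVP in the gas phase. The first single point returns a reaction energy that comes to 0.1 kcal/mol in electronic energy between the separate, relaxed molecules of the two sides at B3LYP-D3(BJ)/def2-TZVP//B3LYP-D3(BJ)/def2-SVP in the gas phase. The second brings a reaction energy that comes to -1.2 kcal/mol in electronic energy between the separate, relaxed molecules of the two sides at M06-2X/def2-TZVP//B3LYP-D3(BJ)/def2-SVP in the gas phase. The third brings a reaction energy that comes to 0.8 kcal/mol in electronic energy between the separate, relaxed molecules of the two sides at ωB97X-D/def2-TZVP//B3LYP-D3(BJ)/def2-SVP in the gas phase.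

How far does each single-point barrier stand from the barrier at the optimisation level? Taking the levels in the same order, set against B3LYP-D3(BJ)/def2-SVP, B3LYP-D3(BJ)/def2-TZVP//B3LYP-D3(BJ)/def2-SVP raises the barrier, counted from the reactant at its lowest located minimum, by 2.7 kcal/mol; both barriers are in electronic energy in the gas phase. For the second single point, set against B3LYP-D3(BJ)/def2-SVP, M06-2X/def2-TZVP//B3LYP-D3(BJ)/def2-SVP raises the barrier, counted from the reactant at its lowest located minimum, by 10.3 kcal/mol; both barriers are in electronic energy in the gas phase. For the third, set against B3LYP-D3(BJ)/def2-SVP, ωB97X-D/def2-TZVP//B3LYP-D3(BJ)/def2-SVP raises the barrier, counted from the reactant at its lowest located minimum, by 10.4 kcal/mol; both barriers are in electronic energy in the gas phase.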